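The reaction as drawn, `CS/[CH:5]=[CH:6]/[CH:3]=[CH2:9].C1CC1[CH:8]=[O:2]>>CS[C@H:5]1[CH:6]=[CH:3][CH2:9][C@@H:8](C2CC2)[O:2]1`, carries a methylthio group on C5 and a cyclopropyl ring on C8, and each of these two carbons also bears one hydrogen. The step drawn here, read from left to right, is a hetero-Diels-Alder reaction of a diene with a heterodienophile. The diene `[CH2:9]=[CH:3]/[CH:6]=[CH:5]/SC` is an open chain of four carbons, C5, C6, C3 and C9, with double bonds drawn between C5 and C6 and between C3 and C9; its other end, C9, is an unsubstituted methylene. The heterodienophile `[O:2]=[CH:8]C1CC1` is an aldehyde whose carbonyl group joins C8 to O2. The product `CS[C@H:5]1[CH:6]=[CH:3][CH2:9][C@@H:8](C2CC2)[O:2]1` is one molecule with a six-membered ring of five carbons and one oxygen. Two bonds form: C9-C8 joins the methylene end to the former carbonyl carbon, and C5-O2 joins the sulfur-bearing carbon to the former carbonyl oxygen. C8-O2 drops to a single bond, as do C6-C5 and C9-C3, and C3-C6 rises to a double bond, the one double bond of the ring. In the product, C5 holds the ring oxygen, the sulfur and a hydrogen beside C6; C8 holds the ring oxygen, the cyclopropyl ring and a hydrogen beside C9. Both carbons are drawn as stereocentres. Each reaction energy is taken between the separate, relaxed molecules of the two sides; all energies are electronic energies in the gas phase; only the level of the energy changes: the geometries are those of B3LYP-D3(BJ)/def2-SVP. The reaction energy of this step is -23.3 kcal/mol at B3LYP-D3(BJ)/def2-SVP, -15.5 kcal/mol at B3LYP-D3(BJ)/def2-TZVP; the shift is +7.8 kcal/mol. For this class (648 counted steps), the median shift is +6.6 kcal/mol and eight of ten fall between +4.2 kcal/mol and +7.8 kcal/mol; among those counted, this step lies at the upper end of that span. As to a further step of the class, add 6.6 kcal/mol to its reaction energy at B3LYP-D3(BJ)/def2-SVP to estimate the one at B3LYP-D3(BJ)/def2-TZVP, give or take 2.4 kcal/mol, that span's farthest reach from its median; the margin tells how well the one level can stand in for the other in this class, not how accurate either is. Worked on this step, -23.3 kcal/mol plus 6.6 kcal/mol makes -16.7 kcal/mol; the calculation at B3LYP-D3(BJ)/def2-TZVP has -15.5 kcal/mol; 1.2 kcal/mol apart, inside the margin. B3LYP-D3(BJ)/def2-TZVP puts this step's reaction energy too high: on the same geometries ωB97M-V/def2-TZVP gives -24.2 kcal/mol.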